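Start with what hangs on the reacting atoms in `CC(C)[C:3]1=[CH:4][C@H:1](C)[S:9](=O)(=O)[CH2:8]1`. C3 carries an isopropyl group. C1 carries a methyl group and one hydrogen, and it is the stereocentre of the molecule as drawn. C4 has one hydrogen and no other group. C8 is a plain methylene with two hydrogens. S9 carries two doubly bonded oxygens and has no carbon group outside the ring.

The skeleton is one five-membered ring of four carbons and one sulfur. Going round it by label: C3, C4, C1, S9, C8, and back to C3. The sulfur therefore sits between the methyl-bearing carbon and the methylene, and the ring's one carbon-carbon double bond joins the isopropyl-bearing carbon to C4.

The whole change as drawn is `CC(C)[C:3]1=[CH:4][C@H:1](C)[S:9](=O)(=O)[CH2:8]1>>CC(C)[C:3](/[CH:4]=[CH:1]/C)=[CH2:8].O=[S:9]=O`. C1-S9 and C8-S9 break, which takes the sulfur out of the ring with both its oxygens as `O=S=O`. C1-C4 rises to a double bond, C3-C8 rises to a double bond, and C4-C3 drops to a single bond. No bond forms between atoms that were unbonded in the reactant.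

What remains is the open-chain diene `[CH2:8]=[C:3](/[CH:4]=[CH:1]/C)C(C)C`, and all eight carbons of the reactant are in it. Its four-carbon backbone runs C8, C3, C4, C1. C8 is now a methylene end, still with its two hydrogens. The isopropyl group stays on C3, an inner carbon of the diene. C4 keeps its hydrogen. The methyl group stays on C1, which is now a double-bond carbon at the other end of the backbone, so the stereocentre of the reactant is gone. In its place stands a stereogenic double bond between C4 and C1, drawn in the (E) form.

As drawn, this reaction is a cheletropic loss of sulfur dioxide from a 3-sulfolene to a diene; a card of that class is counted over 36 such reactions that we have computed ourselves, each with a path that joins its two ends; all of them are computed here along the path that forms the new stereogenic double bond in the (E) form, start from a 3-sulfolene with groups at position 2 or 5 and at position 3 or 4, and vary in the group on a double-bond carbon of 3-sulfolene, with a fixed methyl group on the saturated ring carbon on the far side of the double bond. At ωB97M-V/def2-TZVP//B3LYP-D3(BJ)/def2-SVP in the gas phase, all energies are electronic; a barrier counts from the minimum at the reactant end of the path. The card's barriers have a median of 32.4 kcal/mol; eight of ten lie between 31.3 kcal/mol and 33.3 kcal/mol. Tried on its own members, each left out in turn, the median of the others misses the calculated barrier by 0.7 kcal/mol on the mean; 97% of these estimates lie within two kcal/mol. The card's estimate for this reaction, made without it, comes to 32.4 kcal/mol. The calculation gives a barrier of 33.3 kcal/mol. Among the card's barriers this one lies at the upper edge of the span that holds eight of ten. The estimate is 0.9 kcal/mol too low; this miss is about as large as the card's mean error, 0.7 kcal/mol. At the saddle point, for C1-S9 eight of ten of the card's reactions have 2.42 Å to 2.48 Å, the card estimates 2.46 Å, and the calculation gives 2.45 Å; for C8-S9 eight of ten of the card's reactions have 2.10 Å to 2.20 Å, the card estimates 2.14 Å, and the calculation gives 2.15 Å. The saddle point is central, judged by how far the bond changes have come.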